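`FC(F)[C:4](=[CH2:9])[N-:6][N+:2]#[C:5]c1ccccc1>>FC(F)[C:4]1=[N:6][N:2]=[C:5](c2ccccc2)[CH2:9]1`

`CO[C:4](=[CH2:9])[N-:6][N+:2]#[C:5]c1ccccc1>>CO[C:4]1=[N:6][N:2]=[C:5](c2ccccc2)[CH2:9]1`

Read from left to right, both reactions drawn here are of one class: each is a 1,5-electrocyclisation of an N-vinyl nitrile imine.

Same in both: an open chain of five atoms, C9, C4, N6, N2, C5, with a phenyl ring on C5 and a methylene end at C9. Each reactant is drawn with a negative charge on N6, a positive charge on N2, a double bond C4-C9 and a triple bond C5-N2. The drawn change is also the same in both. C5-C9 forms, and that is the one new bond; no bond breaks as drawn. C4-C9 drops to a single bond, N6-C4 rises to a double bond, and C5-N2 goes from triple to double. The products carry no formal charges. Each product has a five-membered ring of three carbons and two adjacent nitrogens. Going round it: C4, N6, N2, C5, C9, with C9 a ring methylene between C4 and C5 and the phenyl ring on C5. What differs is one group, on C4: the difluoromethyl member has a difluoromethyl group there, joined through its carbon, and the methoxy member has a methoxy group, joined through its oxygen. Note for later: C4 gains no new bond and loses none, and it stands right next to C9, one end of the new bond.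

The zero of both barriers is the reactant at its lowest located minimum; the energies in both media rest on the geometries optimised in the gas phase; electronic energy and the level B3LYP-D3(BJ)/def2-SVP hold for every barrier here; at 1.0 kcal/mol or less a gap counts as too close to call.

The difluoromethyl member's barrier stands at 18.2 kcal/mol and the methoxy member's at 13.4 kcal/mol in the gas phase; the gap is 4.8 kcal/mol, and the lower barrier is the methoxy member's.

In a conductor-like polarizable continuum model of toluene, the difluoromethyl member has a barrier of 17.9 kcal/mol and the methoxy member one of 13.7 kcal/mol; between the two lies a gap of 4.2 kcal/mol, the methoxy member being the lower.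

The change from the gas phase to the conductor-like model of toluene moves the difluoromethyl member's barrier by -0.3 kcal/mol and the methoxy member's by +0.3 kcal/mol; with its sign, as the methoxy member's barrier less the difluoromethyl member's, the gap reads -4.8 kcal/mol and then -4.2 kcal/mol: a move of 0.6 kcal/mol.

With 86 pairs of 59 reactions of this class counted, by size, the median move is 0.3 kcal/mol for a barrier and 0.2 kcal/mol for a gap, and eight gaps of ten move by 0.4 kcal/mol or less; 41 of the pairs have a gap that is called in the gas phase: in the conductor-like model of toluene the order is kept in 32 of these, turned round in none and too close to call in 9; this pair is among those counted.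

Turning to a further pair of the class, take the gap in the gas phase as the estimate of the gap in the conductor-like model of toluene, usually to within 0.4 kcal/mol; against a gap's 0.2 kcal/mol, a barrier's own median move is 0.3 kcal/mol: more, but not twice as much; how true the continuum model is lies outside these numbers.

With 0.6 kcal/mol, the move of this pair's gap lies beyond the 0.4 kcal/mol that eight of ten keep; the order of the two holds, with the methoxy member the lower in the gas phase as in the conductor-like model of toluene.

How often such an estimate holds was counted on some computed cases of the class; for further cases it may hold less often.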